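Which bonds have to be made and broken in `C/[N:8]=[CH:7]/[CH-:4][N+:5]#[C:6]c1ccc(Cl)cc1>>C[n:8]1[cH:7][cH:4][n:5][c:6]1-c1ccc(Cl)cc1`, and what barrier does the calculation give for this closure?

As drawn, from left to right, this step is a ring closure of a C-imidoyl nitrile ylide to an imidazole.

C6-N8 is the one bond that has to be made, and no bond has to be broken outright. Look at the reactant as drawn: it is an open chain running N8, C7, C4, N5, C6. N8 carries a methyl group and is double-bonded to C7, which bears one hydrogen. C7 is singly bonded to C4, which bears one hydrogen and the formal negative charge. C4 is bonded to N5, which holds the formal positive charge and a triple bond to C6. C6 carries a phenyl ring with chlorine in the para position. In the product, the new C6-N8 bond closes a five-membered ring. Drawn with localised bonds, C7-N8 drops to a single bond, C4-C7 rises to a double bond, and C6-N5 is now a double bond. N8 bears its methyl group and two ring bonds, and the formal charges are gone.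

Electronic energies in the gas phase, barriers from the reactant at its lowest located minimum; both levels on geometries from B3LYP-D3(BJ)/def2-SVP.

2.1 kcal/mol at B3LYP-D3(BJ)/def2-SVP, 2.3 kcal/mol at B3LYP-D3(BJ)/def2-TZVP: this step's barrier moves by +0.2 kcal/mol between the two.

For that change the class's median is +0.3 kcal/mol over 77 steps computed alike; eight of ten lie between -0.1 kcal/mol and +0.8 kcal/mol; this step lies inside that span.

The class's median move, +0.3 kcal/mol, is slight, and the allowance is what counts; take the barrier at B3LYP-D3(BJ)/def2-SVP of a next step computed alike and add the median of its class; the barrier at B3LYP-D3(BJ)/def2-TZVP should lie within 0.5 kcal/mol of that: no fewer than eight of ten counted steps lay within the allowance.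

Left as they are, this step's two barriers are 0.2 kcal/mol apart; adding the median gives 2.4 kcal/mol and leaves 0.1 kcal/mol: within the allowance.

This step is itself among the 77 steps counted.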